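You start with the groups on and next to the reacting atoms, as drawn in `N[CH:3](NN[CH:9]=[O:8])[OH:2]>>N[C:3](NN[CH2:9][OH:8])=[O:2]`. The class of this step gathers steps that start from one molecule, drawn from two public data sets and recomputed at one level, in each of which, as here, a carbon-hydrogen bond forms, a hydrogen-oxygen bond forms, a carbon-hydrogen bond breaks, a hydrogen-oxygen bond breaks, a carbon-oxygen single bond becomes a double bond and a carbon-oxygen double bond becomes a single bond. The sorting looks at the changing bonds and at which of them share an atom, at nothing beyond in the molecule; the members hold up to 10 non-hydrogen atoms.

What do you have on the left? The reactant `N[CH:3]([OH:2])NN[CH:9]=[O:8]` is one open-chain molecule, in which two linked nitrogens, each bearing one hydrogen, stand between two carbons. At one end sits C3. It carries an amino group, a hydroxyl group made of O2 and H2, the hydrogen H3, and a bond to one nitrogen of the link. At the other end sits C9, a formyl carbon. It carries one hydrogen of its own, a double bond to O8, and a bond to the other nitrogen of the link.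

Where does each hydrogen go? H3 is on carbon at both ends of the step: C3-H3 breaks and C9-H3 forms. H2 is on oxygen at both ends: O2-H2 breaks and O8-H2 forms. Meanwhile, C3-O2 rises to a double bond and C9-O8 drops to a single bond. How many atoms take part? At the saddle point, the reacting atoms form a ring of six atoms: C3, H3, C9, O8, H2 and O2.

And what is new in the product `N[C:3](=[O:2])NN[CH2:9][OH:8]`? C3 now bears a carbonyl oxygen, and C9 bears two hydrogens and a hydroxyl group.

The two barriers told here count from the minimum at the reactant end of the path; in this class one molecule passes through the saddle point; all at B3LYP-D3(BJ)/def2-SVP, geometries and harmonic frequencies too, as an ideal gas at 298.15 K and 1 atm. A Gibbs free energy of activation adds to the electronic barrier the changes in zero-point energy, thermal enthalpy and, times minus the temperature, entropy. In free energy the barrier of this step reads 48.4 kcal/mol, in electronic energy 52.1 kcal/mol: they differ by the correction, -3.7 kcal/mol. Over 76 counted steps of the class: a median correction of -3.2 kcal/mol, -4.3 kcal/mol to -2.5 kcal/mol for four in five; this step's correction lies inside that range. On a further step of the class take 3.2 kcal/mol off the electronic barrier and keep a margin of 1.1 kcal/mol: that held in at least four of five counted steps. What the median correction gives here, 48.9 kcal/mol, misses the computed 48.4 kcal/mol by 0.5 kcal/mol: inside the margin.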